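Which of the many numbers quoted for this step is actually the barrier?

Start with the bonds in `C[C:8](C)=[S+:5][O-:9].COCC[C:6]#[CH:4]>>COCC[C:6]1=[CH:4][O:9][S:5][C:8]1(C)C`: C8-C6 and O9-C4 form. C8-S5 drops to a single bond, and C6-C4 is drawn triple on the left and double on the right. Look at the atoms involved. S5 carries the formal positive charge and O9 the formal negative one, C8 bears two methyl groups, C4 bears a hydrogen, and C6 carries the chain that ends in a methoxy group. The product is a ring of five atoms: C6, C4, O9, S5 and C8.

As drawn, from left to right, this step is a 1,3-dipolar cycloaddition of a sulfine (a thiocarbonyl oxide) to an alkyne.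

Now your question becomes three smaller ones. How high does the saddle point stand above the two separated molecules? How far does that height move with the kind of energy? And how far does it move with the method?

We need a reference for the first number. The level is ωB97M-V/def2-TZVP//B3LYP-D3(BJ)/def2-SVP in the gas phase, the energies are given in electronic energy and a barrier is counted from the separated molecules, unless something else is named. Here the step has a barrier of 25.4 kcal/mol at ωB97M-V/def2-TZVP//B3LYP-D3(BJ)/def2-SVP in the gas phase, in electronic energy, above the separated molecules.

Stay on the same saddle point and go from one kind of energy to the next. With zero-point energy, the step has a barrier of 26.6 kcal/mol at ωB97M-V/def2-TZVP//B3LYP-D3(BJ)/def2-SVP in the gas phase, in electronic energy with zero-point energy, above the separated molecules. Enthalpy brings a barrier of 25.9 kcal/mol at ωB97M-V/def2-TZVP//B3LYP-D3(BJ)/def2-SVP in the gas phase, in enthalpy, above the separated molecules. Free energy with harmonic modes gives a barrier of 39.5 kcal/mol at ωB97M-V/def2-TZVP//B3LYP-D3(BJ)/def2-SVP in the gas phase, in free energy (harmonic, 1 atm), above the separated molecules. Treating the low modes after Grimme gives a barrier of 40.2 kcal/mol at ωB97M-V/def2-TZVP//B3LYP-D3(BJ)/def2-SVP in the gas phase, in free energy (low modes after Grimme, 1 atm), above the separated molecules.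

One more choice remains. The standard state of a free energy for a dissolved species is the reference concentration at which that species is counted. On that footing, the harmonic treatment has a barrier of 37.6 kcal/mol at ωB97M-V/def2-TZVP//B3LYP-D3(BJ)/def2-SVP in the gas phase, in free energy (harmonic, 1 M), above the separated molecules. The Grimme treatment has a barrier of 38.3 kcal/mol at ωB97M-V/def2-TZVP//B3LYP-D3(BJ)/def2-SVP in the gas phase, in free energy (low modes after Grimme, 1 M), above the separated molecules.

Next, the geometries stay as they are. The barrier in electronic energy above the separated molecules in the gas phase, always with the saddle point and the minima on both sides as optimised at B3LYP-D3(BJ)/def2-SVP, comes to 15.5 kcal/mol at B3LYP-D3(BJ)/def2-SVP, 23.7 kcal/mol at B3LYP/6-31G(d), 20.3 kcal/mol at M06-2X/6-311+G(d,p), 18.0 kcal/mol at M06-2X/6-31G(d) and 25.4 kcal/mol at ωB97M-V/def2-TZVP.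

Take the remaining levels one at a time. Set against B3LYP-D3(BJ)/def2-SVP, B3LYP/6-31G(d)//B3LYP-D3(BJ)/def2-SVP raises the barrier, counted from the separated molecules, by 8.2 kcal/mol; both barriers are in electronic energy in the gas phase. Next, set against B3LYP-D3(BJ)/def2-SVP, M06-2X/6-311+G(d,p)//B3LYP-D3(BJ)/def2-SVP raises the barrier, counted from the separated molecules, by 4.8 kcal/mol; both barriers are in electronic energy in the gas phase. Lastly, set against B3LYP-D3(BJ)/def2-SVP, M06-2X/6-31G(d)//B3LYP-D3(BJ)/def2-SVP raises the barrier, counted from the separated molecules, by 2.5 kcal/mol; both barriers are in electronic energy in the gas phase.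

The surrounding medium comes last, with two continuum models for each of two solvents. Going from the gas phase to a conductor-like polarizable continuum model of acetonitrile at B3LYP-D3(BJ)/def2-SVP, in electronic energy, raises the barrier, counted from the separated molecules, by 3.2 kcal/mol. Likewise, going from the gas phase to the SMD (solvation model based on density) continuum model of acetonitrile at B3LYP-D3(BJ)/def2-SVP, in electronic energy, raises the barrier, counted from the separated molecules, by 3.0 kcal/mol. For the other solvent, going from the gas phase to a conductor-like polarizable continuum model of toluene at B3LYP-D3(BJ)/def2-SVP, in electronic energy, raises the barrier, counted from the separated molecules, by 1.7 kcal/mol. Finally, going from the gas phase to the SMD (solvation model based on density) continuum model of toluene at B3LYP-D3(BJ)/def2-SVP, in electronic energy, raises the barrier, counted from the separated molecules, by 2.0 kcal/mol.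

Where does the step lead?

The step shows a -40.8 kcal/mol reaction energy at ωB97M-V/def2-TZVP//B3LYP-D3(BJ)/def2-SVP in the gas phase, in electronic energy, between the minima at the two ends of the path.

The step shows a -49.5 kcal/mol reaction energy at B3LYP-D3(BJ)/def2-SVP in the gas phase, in electronic energy, between the minima at the two ends of the path.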